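Reading `c1ccc(-[c:1]2nc[cH:5][n:3][n:9]2)cc1.FC(F)(F)[C:2]#[CH:6]>>FC(F)(F)[c:2]1[cH:5]cn[c:1](-c2ccccc2)[cH:6]1.[N:3]#[N:9]`, the bonds to make are C1-C6 and C5-C2, and the bonds to break are C1-N9 and N3-C5. The step drawn here, read from left to right, is a Diels-Alder reaction of a triazine or pyridazine with an alkyne in which dinitrogen leaves in the same kinetic step. From the saddle point the path followed at this level leads down to the aromatic ring and dinitrogen and passes the bicyclic adduct's geometry without stopping at a minimum. The left side holds `c1ccc(-[c:1]2nc[cH:5][n:3][n:9]2)cc1`, a six-membered triazine ring with three ring nitrogens: N3 and N9 stand side by side, and the third carries no label. C1 is the ring carbon bonded to N9, and it carries a phenyl group. C5 is the ring carbon bonded to N3, and it carries a hydrogen. The partner is `[CH:6]#[C:2]C(F)(F)F`, trifluoropropyne, a terminal alkyne: C2 carries the trifluoromethyl group, C6 carries a hydrogen, and C6-C2 is the triple bond. The new bonds pair the ends this way: the phenyl-bearing ring carbon meets the hydrogen-bearing alkyne carbon, and the hydrogen-bearing ring carbon meets the alkyne carbon with the trifluoromethyl group. The right side holds `FC(F)(F)[c:2]1[cH:5]cn[c:1](-c2ccccc2)[cH:6]1`, a pyridine, whose one ring nitrogen is the unlabelled nitrogen of the triazine. C6-C2 is now a ring bond, with C6 bonded to C1 and C2 bonded to C5. The phenyl group stands on C1, next to the ring nitrogen, and the trifluoromethyl group stands on C2, across the ring from that nitrogen. The second product is `[N:3]#[N:9]`, dinitrogen: N3 and N9 leave the ring as one molecule, and N9-N3, a ring bond in the triazine, is its triple bond. The class is one in which two molecules become two others; energies, geometries and harmonic frequencies alike come from B3LYP-D3(BJ)/def2-SVP, gas phase; each reaction energy is the difference between the separate, relaxed molecules of the two sides: what the product side has, less what the reactant side has; each species counts as an ideal gas at 1 atm, 298.15 K. A correction of +0.2 kcal/mol leads from this step's reaction energy of -103.3 kcal/mol in electronic energy to -103.1 kcal/mol in free energy. This correction is made of +1.4 kcal/mol in zero-point energy and thermal enthalpy and -1.2 kcal/mol in the entropy term. Taking every class together, over 2,071 computed steps in which two molecules become two others, none larger than 23 non-hydrogen atoms, +1.9 kcal/mol is the median correction, and from +0.1 kcal/mol to +3.7 kcal/mol lie four in five; so a step of no known class is estimated by its electronic reaction energy plus 1.9 kcal/mol, with 1.8 kcal/mol as the margin. A step run backwards has the opposite correction, though, so that estimate holds only for steps like those counted. In this class by itself 156 steps are counted: a median correction of +3.9 kcal/mol, with four in five from +2.1 kcal/mol to +4.9 kcal/mol; this step lies under that range. The class's rule gives a further step's reaction energy in free energy as its electronic reaction energy plus 3.9 kcal/mol, give or take 1.8 kcal/mol, as far as that range reaches from the median; both margins are on the correction between the two kinds of energy, neither on the level's own error. For this step the count of molecules alone leads to -101.4 kcal/mol, the calculation to -103.1 kcal/mol: a gap of 1.7 kcal/mol, inside the count's margin of 1.8 kcal/mol. Worked with the class's median, -103.3 kcal/mol plus 3.9 kcal/mol comes to -99.4 kcal/mol, 3.7 kcal/mol from the computed -103.1 kcal/mol, outside the class's margin of 1.8 kcal/mol; of the two the rule by the count of molecules lands nearer.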